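`C#C[C@H:9]([CH:8]=[CH2:1])[CH2:4][CH:3]=[CH2:2]`

C1-C2 and C9-C4 are the bonds to be made and broken in `C#C[C@H:9]([CH:8]=[CH2:1])[CH2:4][CH:3]=[CH2:2]>>C#C/[CH:9]=[CH:8]/[CH2:1][CH2:2][CH:3]=[CH2:4]`. The step drawn here, read from left to right, is a Cope rearrangement.

What is the starting molecule? It is an open chain that branches at C9. Three groups hang on that carbon: a vinyl group, in which C8 is double-bonded to C1; an allyl arm, in which C4 is joined to C3 and C3 is double-bonded to C2; and an ethynyl group. A single hydrogen completes C9, which is a stereocentre as drawn.

Which atoms react? Six of them, and they can be read off as one unbroken line: C1, C8, C9, C4, C3, C2. The two double bonds stand at the ends of this line, and C9-C4 links the two carbons in its middle.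

What happens to the bonds along that line? C1-C2 forms, joining the two methylene ends. C9-C4 breaks, parting the branching carbon from the methylene carbon of the allyl arm. C8-C9 rises to a double bond, and C4-C3 rises to a double bond. C1-C8 drops to a single bond, and C3-C2 drops to a single bond. One bond forms, one breaks, and four change their order.

What molecule comes out? An unbranched chain of eight carbons. The ethynyl group now sits on C9, and C9 is double-bonded to C8, with a trans arrangement as drawn. C8 is joined to C1, C1 to C2 and C2 to C3, and C3 is double-bonded to C4, which has become a methylene end. C1 and C2 are now two methylene groups inside the chain. The stereocentre at C9 is gone.

What do the reacting atoms carry? The ethynyl group on C9 is the one substituent among them. C8 and C3, the neighbours on either side of the middle of the line, each bear one hydrogen, and C1, C2 and C4 each bear two hydrogens.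

What shape do these atoms take on the way? At the saddle point the six reacting atoms form a ring, and that ring is a chair.

A bond's progress is the share made of its change in Wiberg bond order from end to end of the path; the energies, electronic, in the gas phase, at B3LYP-D3(BJ)/def2-SVP, count from the minimum at the reactant end of the path. The step has a barrier of 27.4 kcal/mol and a reaction energy of -6.3 kcal/mol. At the saddle point C1-C2 measures 2.19 Å (bond order 0.39) and C9-C4 measures 2.13 Å (bond order 0.44). On the mean the two forming and breaking bonds have come 47% of their way at the saddle point; the 509 steps of its class computed alike show a median of 49%, eight of ten between 47% and 53%: this step lies at the lower edge of that span, within a point of its end. Halved at the median of their reaction energies, -2.0 kcal/mol, these steps show a median of 48% at the saddle points of the half with the lower reaction energies and of 50% in the other half: in this class the bonds have come less far at the saddle points of the steps with the lower reaction energies; this step is of the half with the lower reaction energies. Its class beside two others computed alike, in the order of their median reaction energies; each gives that median and the median of how far the bonds have come at the saddle points: 166 steps of the kind a 1,3-dipolar cycloaddition of a nitrile ylide to an alkene: -61.9 kcal/mol, 23%; 90 steps of the kind a [3,3]-sigmatropic rearrangement of an allylic imidate to an amide (the Overman type): -19.1 kcal/mol, 45%; this step's own class, 509 steps: -2.0 kcal/mol, 49%. A next step of this step's class has 4 points to allow for around the class's median: eight of ten or more of its steps keep within that; less far the lower that next step's reaction energy. This step's barrier is better taken from ωB97M-V/def2-TZVP, which on the same geometries gives 35.1 kcal/mol. At ωB97M-V/def2-TZVP the median reaction energy for the 1,3-dipolar cycloaddition of a nitrile ylide to an alkene would be about -70 kcal/mol in place of -61.9 kcal/mol.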